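`COC(=O)C[N+:1](=[CH2:8])[O-:3].C1C[CH:7]=[CH:4]O1`

What happens to the barrier of this ring closure when the group on N1 is changed from allyl to (methoxycarbonyl)methyl?

Take the (methoxycarbonyl)methyl member as drawn: `COC(=O)C[N+:1](=[CH2:8])[O-:3].C1C[CH:7]=[CH:4]O1>>COC(=O)C[N:1]1[CH2:8][C@@H:4]2OCC[C@@H:7]2[O:3]1`. The allyl member brings `C=CC[N+:1](=[CH2:8])[O-:3]` to the same partner, `[CH:7]1=[CH:4]OCC1`. In each reaction, the methylene carbon C8 is double-bonded to N1, which bears the positive charge, and O3 on N1 bears the negative charge. In the partner, C4 carries the ring oxygen and C7 carries a ring methylene. Two bonds form, C8-C4 and O3-C7, while C8-N1 and C4-C7 each drops to a single bond. C8, C4, C7, O3 and N1 end up in one ring.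

The group that varies stands on N1. That atom is bonded to both C8 and O3, yet it takes on no new bond. One member has a methylene bearing an ester group there, and the other has a methylene bearing a vinyl end.

The forecaster reasoned that the ring oxygen would donate into the alkene. It reasoned that the best orbital pairing would run from the alkene to an acceptor orbital on the nitrone. The forecaster argued that the ester group would pull density from N1 and lower that acceptor orbital. It thought that this pull would weaken over the one carbon between the ester group and N1 and still be real. The forecaster judged the allyl group to be close to neutral. It pictured a weak contact between the ester carbonyl and the ring hydrogens of the partner as a further small help. The forecaster concluded that the (methoxycarbonyl)methyl member would have the lower barrier and put a figure on the gap.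

The setting, unless another is named: electronic energy, ωB97M-V/def2-TZVP//B3LYP-D3(BJ)/def2-SVP, the gas phase, with a barrier measured from the separated molecules. The blind forecast that the (methoxycarbonyl)methyl member would have the lower barrier holds: the barrier in electronic energy above the separated molecules at ωB97M-V/def2-TZVP//B3LYP-D3(BJ)/def2-SVP in the gas phase for the (methoxycarbonyl)methyl member, 12.2 kcal/mol, is lower than that for the allyl member, 13.6 kcal/mol. On the size of the gap, the blind forecast of 1.5 kcal/mol for the gap by which the (methoxycarbonyl)methyl member would lie below the other, both barriers taken in electronic energy above the separated molecules at ωB97M-V/def2-TZVP//B3LYP-D3(BJ)/def2-SVP in the gas phase, came out 0.1 kcal/mol too large, which counts as a hit. In the calculation, the barrier in electronic energy above the separated molecules at ωB97M-V/def2-TZVP//B3LYP-D3(BJ)/def2-SVP in the gas phase of the (methoxycarbonyl)methyl member lies 1.4 kcal/mol below that of the allyl member.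

Now look at each member's transition state, on an exo path in each case. Bond orders are Wiberg bond orders in the IAO basis, at B3LYP-D3(BJ)/def2-SVP. C8 and O3 are the two atoms on N1 that make new bonds, and the questions go to C8-C4 and O3-C7. The two members are about the same in the C8-C4 distance, the O3-C7 distance, the share of its change in bond order that C8-C4 has made and the share of its change in bond order that O3-C7 has made, all at the transition state. As for the position along the path, the transition state is early in both members.

Next, look at where the step ends: the reaction energy in electronic energy between the separate, relaxed molecules of the two sides at ωB97M-V/def2-TZVP//B3LYP-D3(BJ)/def2-SVP in the gas phase for the allyl member, -38.0 kcal/mol, is higher than that for the (methoxycarbonyl)methyl member, -40.5 kcal/mol. Finally, at the level that supplied the geometries, the barrier in electronic energy above the separated molecules at B3LYP-D3(BJ)/def2-SVP in the gas phase for the allyl member, 8.2 kcal/mol, is higher than that for the (methoxycarbonyl)methyl member, 5.9 kcal/mol.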